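`C[Si](C)(C)[C@H:2]1[CH:1]=[CH:9][O:7]1>>C[Si](C)(C)/[CH:2]=[CH:1]/[CH:9]=[O:7]`

`CC(C)C[C@@H:2]1[CH:1]=[CH:9][O:7]1>>CC(C)C/[CH:2]=[CH:1]/[CH:9]=[O:7]`

The two reactions shown share their class: either one, taken from left to right as drawn, is a four-electron ring opening of a 2H-oxete.

The single change between the two structures is the group on C2: the trimethylsilyl member carries a trimethylsilyl group at that carbon, bonded through silicon, and the isobutyl member an isobutyl group, bonded through its methylene carbon. Each left-hand side is a four-membered ring with one oxygen atom. In that ring O7 is bonded to C2 and to C9, and C9-C1 is the double bond. Each right-hand side is an open chain with an aldehyde group at one end, C9 being its carbon. In both reactions O7-C2 breaks and the ring is gone. O7-C9 rises to a double bond, C1-C2 rises to a double bond, and C9-C1 drops to a single bond. The changed group sits directly on C2, an atom whose bonds change: on the left-hand side this is the ring carbon that holds O7, on the right-hand side the alkene carbon at the end of the chain opposite the aldehyde group.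

Either member's reaction energy is a difference between the reactant and the product, each at its lowest located minimum: right-hand side less left-hand side; lower means more negative or less positive, and a lower member is named only where the two differ by more than 1.0 kcal/mol; reactants and products keep the structures optimised at B3LYP-D3(BJ)/def2-SVP, at whichever level their energy is computed; the reaction energies compared are electronic ones, for the gas phase.

At M06-2X/def2-TZVP the reaction energy of the trimethylsilyl member is -27.1 kcal/mol and that of the isobutyl member -26.1 kcal/mol; neither is named as the lower, since 1.0 kcal/mol is too close to call.

At ωB97M-V/def2-TZVP, -27.5 kcal/mol is computed as the reaction energy of the trimethylsilyl member, -26.2 kcal/mol as that of the isobutyl member, so that the trimethylsilyl member lies 1.3 kcal/mol lower.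

Run the isobutyl member's reaction forwards and the trimethylsilyl member's backwards, on paper: the energy of that exchange is the isobutyl member's reaction energy less the trimethylsilyl member's.

The trimethylsilyl member's reaction energy shifts by -0.4 kcal/mol between M06-2X/def2-TZVP and ωB97M-V/def2-TZVP; the isobutyl member's shifts by -0.1 kcal/mol; the difference was +1.0 kcal/mol and becomes +1.3 kcal/mol: a change of 0.3 kcal/mol.

For this class the count runs over 368 pairs, which draw on 264 reactions: a pair's difference changes by a median of 0.4 kcal/mol, against 0.3 kcal/mol for a reaction energy alone, both as sizes; in eight pairs out of ten the change is 0.8 kcal/mol or less; a lower member can be named at M06-2X/def2-TZVP in 296 pairs: at ωB97M-V/def2-TZVP the same member is lower in 280, the other in none, and the call is too close in 16; the pairs counted for the class include this pair.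

For one more pair from the class, carry the difference at M06-2X/def2-TZVP over unchanged; eight times out of ten the difference at ωB97M-V/def2-TZVP lies within 0.8 kcal/mol of that; of the 296 ranked pairs the ranking survives in 280; single reaction energies are shifted no more than differences in this class: 0.3 kcal/mol against 0.4 kcal/mol in the median; what is measured is the change of level, not the error of either level.

Held against that rule, this pair's difference changes by 0.3 kcal/mol, within the rule's 0.8 kcal/mol; no ranking can be given at M06-2X/def2-TZVP; at ωB97M-V/def2-TZVP the trimethylsilyl member is the lower.

How often such an estimate holds was counted on some computed cases of the class; for further cases it may hold less often.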